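Given `CC(C)[C:3]1=[CH:1][C:4](=O)[C@H:2]1C>>CC(C)/[C:3]([CH:1]=[C:4]=O)=[CH:2]\C`, which bonds change in this step, and how high is its barrier? C4-C2 breaks, and between atoms that were apart no bond has to be made. Three bonds change order: C4-C1 rises to a double bond, C3-C2 rises to a double bond, and C1-C3 drops to a single bond. All of these bonds lie in the ring of the reactant `CC(C)[C:3]1=[CH:1][C:4](=O)[C@H:2]1C`, and that ring has four atoms. C3 carries the isopropyl group and is double-bonded to C1, which carries one hydrogen. C4 is the carbonyl carbon. C2 carries the methyl group and one hydrogen, and it is the one stereocentre of the molecule. Now the atoms can be read one by one. Once C4-C2 breaks, the ring is open and the former ring atoms stand in a chain in the sequence C2, C3, C1, C4. At C3 the double bond changes partner: it runs to C1 in the reactant and to C2 in the product `C/[CH:2]=[C:3](/[CH:1]=[C:4]=O)C(C)C`. At C1 the double bond runs to C3 in the reactant and to C4 in the product. C4 keeps its oxygen, and in the product it has double bonds to C1 and to that oxygen, which is the ketene end of the chain. C2 in the product is an alkene carbon with its methyl group and its hydrogen, and the stereocentre of the reactant is gone. As drawn, the methyl group on C2 and the isopropyl group on C3 stand on the same side of the double bond between those two atoms. The step moves no hydrogen and no group from one atom to another, and reactant and product are isomers.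

No structure was relaxed in a solvent: each number there rests on single points at the gas-phase geometries and is set against the gas phase; energies are electronic, at B3LYP-D3(BJ)/def2-SVP, the barrier counted from the minimum at the reactant end of the path; 0.5 kcal/mol or less counts as about the same. The calculation gives a barrier of 25.6 kcal/mol in the gas phase. With the conductor-like model, acetonitrile raises the barrier by 1.6 kcal/mol; toluene raises it by 0.9 kcal/mol. With SMD, acetonitrile raises the barrier by 2.0 kcal/mol; toluene raises it by 1.4 kcal/mol. For each solvent the two continuum models, the conductor-like one and SMD, give barriers within 0.5 kcal/mol of each other. Charges are IAO charges. The labelled atoms are the ring carbons C1, C2, C3 and C4 of the reactant as drawn, and at them C4-C2 breaks, C4-C1 rises to a double bond, C3-C2 rises to a double bond, and C1-C3 drops to a single bond. The labelled atoms bear 0.16 e more charge, whatever its sign, at the transition state than at the reactant end of the path. In every 100 of the 2,962 steps computed alike whose labelled atoms bear over 0.10 e more charge, signs aside, at the transition state, acetonitrile in the conductor-like model lowers the barrier in 71, raises it in 9 and leaves it about the same in 20: this step belongs to the 9 with the higher barrier; in SMD acetonitrile raises this step's barrier.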